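The forecaster thought first of the two molecules on the page and of what each could offer the other. The step as drawn is `C=C/[CH:2]=[N+:6](/C)[CH2-:9].FC(F)(F)[C:7]#[CH:3]>>C=C[C@H:2]1[N:6](C)[CH2:9][C:7](C(F)(F)F)=[CH:3]1`. As drawn, from left to right, this step is a 1,3-dipolar cycloaddition of an azomethine ylide to an alkyne. Here partner A is `C=C/[CH:2]=[N+:6](\[CH2-:9])C`, which bears C2, N6 and C9, and partner B is `[CH:3]#[C:7]C(F)(F)F`, which bears C3 and C7. Partner A carries a vinyl group on C2 and a methyl group on N6, and C9 is a bare methylene end. N6 bears the formal positive charge and C9 the formal negative one. In partner B, C3 carries a hydrogen and C7 the trifluoromethyl group. As drawn, C2-C3 and C9-C7 are the new bonds, C2-N6 drops to a single bond, and the triple bond between C3 and C7 appears as a ring double bond. The product ring holds five atoms: C2, N6, C9, C7 and C3.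

The forecaster reasoned that partner A would be a very reactive dipole with a high-lying filled orbital. It reasoned that the trifluoromethyl group should pull electron density from the alkyne and lower its empty orbital. The forecaster inferred that the frontier gap should be small and that the barrier should be low. The vinyl group on C2 was thought to spread the charge of the ylide. The forecaster argued that this added stabilization of partner A should raise the barrier slightly. It concluded that the hill should stay modest above the complex of the two partners.

The forecaster expected C3 to be the electrophilic end, since attack there should put negative character next to the trifluoromethyl group on C7. It expected the bond to C7, the carbon bearing that group, to lag. So C2-C3 should be the shorter of the two forming bonds and C9-C7 the longer, and both should still be long compared with a finished single bond. The forecaster reasoned that the step should be strongly exothermic, because a charge-separated dipole and a triple bond would become a neutral ring. It concluded that the transition state should resemble the reactants and should therefore stand early on the path.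

The calculation can now take these questions in turn: the height of the hill, the lengths at its top, and the extent of bonding there. The height comes before the rest, and for it unless something else is named, barriers are counted from the complex of the two partners and given in electronic energy with zero-point energy, in the gas phase, at ωB97M-V/def2-TZVP//B3LYP-D3(BJ)/def2-SVP. The calculation gives a 1.4 kcal/mol barrier above the complex of the two partners, in electronic energy with zero-point energy at ωB97M-V/def2-TZVP//B3LYP-D3(BJ)/def2-SVP in the gas phase. The blind forecast of 9.0 kcal/mol for the barrier in electronic energy with zero-point energy above the complex of the two partners at ωB97M-V/def2-TZVP//B3LYP-D3(BJ)/def2-SVP in the gas phase turned out 7.6 kcal/mol too high. For the step as a whole there is a -79.5 kcal/mol reaction energy between the minima at the two ends of the path, in electronic energy with zero-point energy at ωB97M-V/def2-TZVP//B3LYP-D3(BJ)/def2-SVP in the gas phase.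

Geometry is the next matter. The optimised transition state has a single imaginary frequency of 176i cm-1. In this structure the calculation places C2-C3 at 2.64 Å at the transition state. The forecast of 2.25 Å for C2-C3 turned out 0.39 Å too short. The second new bond stands at C9-C7 at 2.49 Å. The forecast of 2.45 Å for C9-C7 turned out 0.04 Å too short, which counts as a hit. Set side by side, C9-C7 at the transition state, 2.49 Å, is shorter than C2-C3, 2.64 Å. The forecast that C2-C3 would be the shorter of the two did not hold. The finished ring has C2-C3 at 1.51 Å at the product end of the path and C9-C7 at 1.51 Å.

The motion across the saddle point deserves a word of its own. Of the stretching of the two forming bonds in the imaginary mode, C9-C7 makes up 67%.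

Electronic structure remains to be read, and charges are IAO charges and bond orders are Wiberg bond orders in the IAO basis, at B3LYP-D3(BJ)/def2-SVP. Partner A has given up 0.16 e of charge at the transition state, and partner B has taken up 0.16 e of charge at the transition state. Within the partners the saddle point has C2-N6 with a bond order of 1.30 at the transition state, N6-C9 with a bond order of 1.36 and C3-C7 with a bond order of 2.66. Between the partners it has C2-C3 with a bond order of 0.15 and C9-C7 with a bond order of 0.17. C2-C3 has made 12% of its change in bond order, and C9-C7 has made 15% of its change in bond order. The two forming bonds have made 13% of their change in bond order on average. C9-C7 and C2-C3 are about equally far along at the transition state, with a synchronicity of 0.90 at the transition state. As for the position of this structure along the path, the blind forecast that the transition state would be early holds: this is an early transition state.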